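The ring of atoms in which the bonds change can be traced in the reaction as drawn: `O=[N+]([O-])c1ccc([C:7]([O:9][CH2:5][CH:8]=[CH2:1])=[S:2])cc1>>O=[N+]([O-])c1ccc([C:7](=[O:9])[S:2][CH2:1][CH:8]=[CH2:5])cc1`. The step drawn here, read from left to right, is a [3,3] rearrangement of an O-allylic thiono compound to the S-allylic thiolo compound, drawn as one step. The reactant, `[CH2:1]=[CH:8][CH2:5][O:9][C:7](=[S:2])c1ccc([N+](=O)[O-])cc1`, is a thiono compound: C7 bears a double bond to S2 and a single bond to O9, and O9 carries an allyl chain through its methylene carbon C5. That chain runs on from C5 to the methine carbon C8 and ends in the terminal methylene carbon C1, with its double bond between C8 and C1. The product, `[CH2:5]=[CH:8][CH2:1][S:2][C:7](=[O:9])c1ccc([N+](=O)[O-])cc1`, is an isomer of the reactant, a thiolo compound in which the same allyl chain is attached to sulfur through its opposite end. Counted along the bonds that change, the ring holds six atoms: S2, C7, O9, C5, C8 and C1. One new bond stands on the product side: S2-C1 forms, between the sulfur and the terminal carbon of the chain. On the other side of the ring, O9-C5 breaks. At the centre of the ester group, C7-O9 rises to a double bond and S2-C7 drops to a single bond. Within the chain, C5-C8 rises to a double bond and C8-C1 drops to a single bond. At C7 sits a benzene ring bearing a nitro group para to C7. C8 carries one hydrogen, and C5 and C1 carry two hydrogens each. Everything here is at B3LYP-D3(BJ)/def2-SVP in the gas phase, the geometries and harmonic frequencies too; both reaction energies are taken between the reactant and the product, each at its lowest located minimum, the reactant side's energy being taken off the product side's; throughout this class one molecule becomes another. In electronic energy the reaction energy is -10.5 kcal/mol, with zero-point energy -11.4 kcal/mol: this step's correction comes to -0.9 kcal/mol. Every vibration keeps some energy even at absolute zero, its zero-point energy; the number of molecules stays the same, so no free motion is traded for vibration: the correction comes from vibrations that have grown stiffer or softer. Leaving the class aside and counting all 14,077 computed steps in which one molecule becomes another, none larger than 26 non-hydrogen atoms, the corrections centre on a median of 0.0 kcal/mol, with four in five between -0.9 kcal/mol and +1.8 kcal/mol; without a class to go by, the estimate is the electronic reaction energy itself, give or take 1.8 kcal/mol. Counting this class alone, 344 steps give a median correction of -0.8 kcal/mol, four in five between -1.0 kcal/mol and -0.7 kcal/mol; this step's own correction lies inside that range. To estimate the reaction energy with zero-point energy of a further step of this class, take 0.8 kcal/mol off its electronic reaction energy and allow 0.2 kcal/mol, that range's farthest reach from its median; neither margin says how accurate a reaction energy is at this level: each measures the spread of the correction. This step by the coarser rule: -10.5 kcal/mol unchanged, against -11.4 kcal/mol from the calculation, a gap of 0.9 kcal/mol, inside that rule's margin of 1.8 kcal/mol. The class's rule, worked likewise: -10.5 kcal/mol less 0.8 kcal/mol gives -11.3 kcal/mol, 0.1 kcal/mol from the computed -11.4 kcal/mol, inside the class's margin of 0.2 kcal/mol; here the class's rule comes nearer.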